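`C[C-:9]([CH:1]=[CH2:8])[N+:3](c1ccccc1)=[CH2:7]`

A: Start with the drawing. C9 carries a methyl group, a vinyl group made of C1 and C8, and N3. N3 carries a phenyl group and a double bond to the methylene carbon C7. The formal minus charge stands on C9, the formal plus charge on N3.

B: Then write out the step.

A: As drawn, it runs `C[C-:9]([CH:1]=[CH2:8])[N+:3](c1ccccc1)=[CH2:7]>>C[C:9]1=[CH:1][CH2:8][CH2:7][N:3]1c1ccccc1`

B: Which atoms have to meet?

A: Read along the chain C7, N3, C9, C1, C8. Its two methylene ends are C7 and C8, and C7-C8 forms. C9-C1 rises to a double bond. C1-C8 drops to a single bond, and N3-C7 drops to a single bond. The product holds a five-membered ring and carries no formal charges. The methyl group stays on C9 and the phenyl group stays on N3.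

A: The step drawn here, read from left to right, is a 1,5-electrocyclisation of a C-vinyl azomethine ylide.

B: Where were the structures found?

A: The saddle point and the minima on both sides were optimised at B3LYP-D3(BJ)/def2-SVP. Every other level is a single point on those structures.

B: Then two things are open. How high is the barrier at each level, and how far apart do the levels put it? And what reaction energy does each level give?

A: For what comes next, energies are given in electronic energy at B3LYP-D3(BJ)/def2-SVP in the gas phase and a barrier is counted from the reactant at its lowest located minimum, unless something else is named. Let us take the shifts, then the barriers.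

B: What does the dispersion term do?

A: At B3LYP-D3(BJ)/def2-SVP, in electronic energy, the D3(BJ) dispersion term moves the barrier, counted from the reactant at its lowest located minimum, by 0.4 kcal/mol: the two values count as about the same.

B: And the other basis set?

A: From B3LYP-D3(BJ)/def2-SVP to B3LYP-D3(BJ)/def2-TZVP//B3LYP-D3(BJ)/def2-SVP the barrier, counted from the reactant at its lowest located minimum, moves by 0.8 kcal/mol: the two values count as about the same; both barriers are in electronic energy in the gas phase.

B: And the remaining two levels?

A: From B3LYP-D3(BJ)/def2-SVP to M06-2X/def2-TZVP//B3LYP-D3(BJ)/def2-SVP the barrier, counted from the reactant at its lowest located minimum, moves by 0.6 kcal/mol: the two values count as about the same; both barriers are in electronic energy in the gas phase. Next, from B3LYP-D3(BJ)/def2-SVP to ωB97X-D/6-311+G(d,p)//B3LYP-D3(BJ)/def2-SVP the barrier, counted from the reactant at its lowest located minimum, moves by 0.7 kcal/mol: the two values count as about the same; both barriers are in electronic energy in the gas phase.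

B: What are the barriers themselves, in that order?

A: Keeping the structures of the saddle point and of the minima on both sides as B3LYP-D3(BJ)/def2-SVP gave them, the barrier in electronic energy above the reactant at its lowest located minimum in the gas phase is 11.2 kcal/mol at B3LYP-D3(BJ)/def2-SVP, 11.6 kcal/mol at B3LYP/def2-SVP, 12.0 kcal/mol at B3LYP-D3(BJ)/def2-TZVP, 11.8 kcal/mol at M06-2X/def2-TZVP and 10.5 kcal/mol at ωB97X-D/6-311+G(d,p).

B: Now the reaction energies, level by level in the same order. What does the step from the open chain to the ring come to?

A: For the optimisation level, the calculation arrives at a reaction energy that comes to -40.7 kcal/mol between the reactant and the product, each at its lowest located minimum, in electronic energy at B3LYP-D3(BJ)/def2-SVP in the gas phase. Next stands a reaction energy that comes to -40.9 kcal/mol between the reactant and the product, each at its lowest located minimum, in electronic energy at B3LYP/def2-SVP//B3LYP-D3(BJ)/def2-SVP in the gas phase.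

B: And the other three levels?

A: Then comes a reaction energy that comes to -37.1 kcal/mol between the reactant and the product, each at its lowest located minimum, in electronic energy at B3LYP-D3(BJ)/def2-TZVP//B3LYP-D3(BJ)/def2-SVP in the gas phase. After it stands a reaction energy that comes to -43.8 kcal/mol between the reactant and the product, each at its lowest located minimum, in electronic energy at M06-2X/def2-TZVP//B3LYP-D3(BJ)/def2-SVP in the gas phase. The last entry is a reaction energy that comes to -46.4 kcal/mol between the reactant and the product, each at its lowest located minimum, in electronic energy at ωB97X-D/6-311+G(d,p)//B3LYP-D3(BJ)/def2-SVP in the gas phase.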